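Which bonds have to be made and broken in the step `O=c1o[cH:8][cH:3][cH:4][c:7]1C(F)(F)F.c1csc([C:2]#[CH:6])c1>>O=C1O[C@H:8]2[CH:3]=[CH:4][C@:7]1(C(F)(F)F)[CH:6]=[C:2]2c1cccs1`, and what margin belongs on a further step of its class? As drawn, from left to right, this step is a Diels-Alder reaction of a 2-pyrone with an alkyne. Two bonds form, C7-C6 and C8-C2, and no bond breaks outright as drawn. C6-C2 is a triple bond on the left of the arrow and a double bond on the right. C3-C8 and C7-C4 drop to single bonds, and C4-C3 rises to a double bond.

On the left stands the pyrone, a six-membered ring of five carbons and one oxygen, with a carbonyl group on a carbon next to that oxygen. C8 is the ring carbon on the other side of the ring oxygen and carries one hydrogen. C7 is bonded to the carbonyl carbon and bears the trifluoromethyl group. C3 and C4 each carry one hydrogen. Its partner is a thiophene ring with an ethynyl group on a carbon next to sulfur. C2 is the alkyne carbon bonded to that ring, and C6 is the terminal alkyne carbon, with one hydrogen.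

On the right stands one bicyclic molecule. C8 and C7 are its bridgeheads, joined by three bridges of two atoms each: the ring oxygen with the carbonyl carbon, C3 with C4, and C2 with C6. C7 is bonded to four carbons, one of them in the trifluoromethyl group. C8 is bonded to the ring oxygen, C3, C2 and one hydrogen. C2 bears the thiophene ring, and C6 bears one hydrogen. Both C7 and C8 are drawn with a defined configuration.

The energies are electronic, in the gas phase; the geometries come from B3LYP-D3(BJ)/def2-SVP and stay the same at both levels; by reaction energy is meant the difference between the separate, relaxed molecules of the two sides. This step's reaction energy reads -35.5 kcal/mol at M06-2X/def2-TZVP and -40.2 kcal/mol at ωB97M-V/def2-TZVP; that is a shift of -4.7 kcal/mol. In this class, with 389 steps counted, the shift has a median of -4.9 kcal/mol, eight of ten from -5.9 kcal/mol to -4.3 kcal/mol; this step, one of those counted, lies inside that span. Given a further step of the class, the estimate of the reaction energy at ωB97M-V/def2-TZVP is the value at M06-2X/def2-TZVP less 4.9 kcal/mol, allowing 1.0 kcal/mol, that span's farthest reach from its median; the margin is on the shift between the two levels alone, not on how accurate either level is. For this step the rule yields -35.5 kcal/mol less 4.9 kcal/mol, that is -40.4 kcal/mol, against -40.2 kcal/mol at ωB97M-V/def2-TZVP; 0.2 kcal/mol apart, inside the margin.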